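`FC(F)(F)OC[C:1]#[CH:8].Cl[B:9](Cl)[Cl:4]>>FC(F)(F)OC/[C:1](=[CH:8]/[Cl:4])[B:9](Cl)Cl`

`c1ccc(CC[C:1]#[CH:8])cc1.Cl[B:9](Cl)[Cl:4]>>Cl[B:9](Cl)/[C:1](CCc1ccccc1)=[CH:8]\[Cl:4]`

The two reactions drawn here belong to one class: read from left to right, each is a haloboration of an alkyne, boron and the halogen adding to one side over four centres.

What stays the same in the trifluoromethoxy member and the benzyl member is the reagent, boron trichloride, and the working end of the partner: a terminal alkyne, with a hydrogen on C8 and a chain on C1. Boron is B9, and of its three chlorines the one that reacts is labelled Cl4. In each member two bonds form, C1-B9 and C8-Cl4, and one breaks, B9-Cl4. C1-C8 is drawn as a triple bond in the alkyne and as a double bond in the product. The chain on C1 starts with a methylene carbon in each member. The one group that is changed stands on this methylene. In the trifluoromethoxy member it is the trifluoromethoxy group, attached through its oxygen; in the benzyl member it is the benzyl group, a second methylene carrying a phenyl ring. This group is bonded to none of C1, C8, B9 or Cl4: the methylene stands between it and C1. Each product is an alkene in which C1 carries the chain and B9 with its two remaining chlorines, and C8 carries Cl4 and the hydrogen.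

No structure is optimised anew for either level: the geometries are those of B3LYP-D3(BJ)/def2-SVP; the kind of energy and the medium stay the same throughout: electronic energy, in the gas phase; two barriers that lie 1.0 kcal/mol or less apart count as too close to call; a barrier means, for both members, the height above the separated molecules.

The trifluoromethoxy member comes to a barrier of 20.3 kcal/mol at B3LYP/def2-SVP, the benzyl member to one of 19.8 kcal/mol, a gap of 0.5 kcal/mol: too close to call.

At B3LYP-D3(BJ)/def2-SVP the calculation gives 12.5 kcal/mol for the trifluoromethoxy member and 10.2 kcal/mol for the benzyl member: the two lie 2.3 kcal/mol apart, and the benzyl member has the lower barrier.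

With the change of level the trifluoromethoxy member's barrier moves by -7.8 kcal/mol and the benzyl member's by -9.6 kcal/mol: the gap (the benzyl member's barrier less the trifluoromethoxy member's) goes from -0.5 kcal/mol to -2.3 kcal/mol and so moves by 1.8 kcal/mol.

Across 35 counted pairs of 39 reactions in this class, barriers move by 7.3 kcal/mol in the median, gaps by 0.7 kcal/mol, each taken without its sign; in eight of ten pairs the gap moves by 1.3 kcal/mol at most; of the 27 pairs whose gap is called at B3LYP/def2-SVP, the order at B3LYP-D3(BJ)/def2-SVP is the same in 26, the reverse in none and too close to call in 1; the count takes in this pair too.

As for a further pair of this class, the gap at B3LYP/def2-SVP stands for the gap at B3LYP-D3(BJ)/def2-SVP, give or take 1.3 kcal/mol in eight cases of ten; against a gap's 0.7 kcal/mol, a barrier's own median move is 7.3 kcal/mol: twice as much or more; these numbers leave aside how near either level comes to the truth.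

The gap of this pair moves by 1.8 kcal/mol, which lies beyond the 1.3 kcal/mol that covers eight cases of ten; at B3LYP/def2-SVP the two are too close to call; at B3LYP-D3(BJ)/def2-SVP the benzyl member has the lower barrier.

How often such an estimate holds was counted on some computed cases of the class; for further cases it may hold less often.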